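`CC[N:5]=[N+:8]=[N-:6].c1cncc(C[C:1]#[CH:3])c1>>CC[n:5]1[n:8][n:6][cH:3][c:1]1Cc1cccnc1`

`CC[N:5]=[N+:8]=[N-:6].CC(=O)OCC[C:1]#[CH:3]>>CC[n:5]1[n:8][n:6][cH:3][c:1]1CCOC(C)=O`

As drawn, from left to right, either reaction is a 1,3-dipolar cycloaddition of an azide to an alkyne.

The single change between the two structures lies in the alkyne: a 3-pyridyl group in the 3-pyridyl member, an acetoxymethyl group in the acetoxymethyl member. The azide is ethyl azide in both, with the ethyl group on N5, N8 as the central nitrogen and N6 as the terminal one. Each alkyne is terminal: C3 bears the hydrogen and C1 bears a methylene group. That methylene is common to both members, and the changed group stands on it, one carbon away from C1. In the 3-pyridyl member the methylene joins the third position of a pyridine ring; in the acetoxymethyl member it carries a second methylene, whose oxygen begins an acetate ester. In both reactions two bonds form, N5-C1 and N6-C3, and no bond breaks as drawn. These close a ring of five atoms, N5, N8, N6, C3 and C1, a triazole. Each product has the ethyl group on N5, the hydrogen on C3 and the side chain of its alkyne on C1, next to N5.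

Both members' barriers are counted from the separated molecules; the kind of energy and the medium stay the same throughout: electronic energy, in the gas phase; the geometries come from B3LYP-D3(BJ)/def2-SVP for both levels; gaps of 1.0 kcal/mol or less are left uncalled.

At B3LYP-D3(BJ)/def2-SVP the barrier is 10.2 kcal/mol for the 3-pyridyl member and 12.0 kcal/mol for the acetoxymethyl member; the 3-pyridyl member's is the lower by 1.8 kcal/mol.

The 3-pyridyl member's barrier stands at 14.8 kcal/mol and the acetoxymethyl member's at 17.1 kcal/mol at B3LYP-D3(BJ)/def2-TZVP; the 3-pyridyl member's is the lower by 2.3 kcal/mol.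

Set against B3LYP-D3(BJ)/def2-SVP, B3LYP-D3(BJ)/def2-TZVP moves the 3-pyridyl member's barrier by +4.6 kcal/mol and the acetoxymethyl member's by +5.1 kcal/mol; the acetoxymethyl member's barrier less the 3-pyridyl member's makes a gap of +1.8 kcal/mol before the change and of +2.3 kcal/mol after, a move of 0.5 kcal/mol.

With 420 pairs of 327 reactions of this class counted, a single barrier moves by a median of 3.9 kcal/mol, the gap of a pair by a median of 0.3 kcal/mol, signs left aside; eight of ten gaps keep within 0.7 kcal/mol; of the 226 pairs whose gap is called at B3LYP-D3(BJ)/def2-SVP, the order is kept at B3LYP-D3(BJ)/def2-TZVP by 183, turned round by 1 and too close to call for 42; this pair is among those counted.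

When a further pair of the class is taken up, the gap at B3LYP-D3(BJ)/def2-SVP stands for the gap at B3LYP-D3(BJ)/def2-TZVP, give or take 0.7 kcal/mol in eight cases of ten; against a gap's 0.3 kcal/mol, a barrier's own median move is 3.9 kcal/mol: twice as much or more; what is counted is how the change of level carries through a pair, not the error of either level.

This pair's own move of the gap, 0.5 kcal/mol, lies within the 0.7 kcal/mol of eight in ten; the pair's order holds: the 3-pyridyl member has the lower barrier at B3LYP-D3(BJ)/def2-SVP and at B3LYP-D3(BJ)/def2-TZVP.

How often such an estimate holds was counted on some computed cases of the class; for further cases it may hold less often.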